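What has to happen to the bonds when `O=[C:9]1[CH2:2][CH:5]=[C:3](c2ccc(Cl)cc2)[CH2:4][O:7]1>>O=[C:9]=[O:7].Clc1ccc([C:3]([CH:5]=[CH2:2])=[CH2:4])cc1` is read from left to right?

Two bonds have to break, C2-C9 and C4-O7, and three have to become double bonds, C2-C5, C3-C4 and O7-C9, while C5-C3 drops to a single bond. The step drawn here, read from left to right, is a retro-hetero-Diels-Alder loss of carbon dioxide from a 3,6-dihydro-2-pyranone to a diene.

Start with the reactant, `O=[C:9]1[CH2:2][CH:5]=[C:3](c2ccc(Cl)cc2)[CH2:4][O:7]1`. Its six-membered ring runs through C9, C2, C5, C3, C4 and O7, and O7 closes it onto C9. C9 is the carbonyl carbon of a cyclic ester: it carries a double bond to an oxygen outside the ring and single bonds to O7 and C2. C2 is a methylene group standing between C9 and the alkene carbon C5. C5 bears one hydrogen and a double bond to C3. C3 bears no hydrogen: it holds a para-chlorophenyl group and is joined to C4. C4 is a second methylene group, and it links C3 to O7. The chlorine stands on the aryl ring, para to the bond to C3, and neither the chlorine nor the aryl ring takes part in any of the bond changes.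

Cutting C2-C9 and C4-O7 opens the ring into two fragments: a one-carbon fragment holding C9 with both its oxygens, and a four-carbon chain of C2, C5, C3 and C4. The one-carbon fragment leaves as `O=[C:9]=[O:7]`, with C9 now bearing two double bonds to oxygen. The four-carbon chain is the diene `[CH2:2]=[CH:5][C:3](=[CH2:4])c1ccc(Cl)cc1`: C2 and C4 are now terminal methylene groups, C2-C5 and C3-C4 are the new double bonds, and the para-chlorophenyl group remains on C3.

The geometries come from B3LYP-D3(BJ)/def2-SVP; the barriers, electronic energies in the gas phase, count from the reactant at its lowest located minimum. This step's barrier is 41.4 kcal/mol at B3LYP-D3(BJ)/def2-SVP and 46.2 kcal/mol at ωB97M-V/def2-TZVP: it moves by +4.8 kcal/mol. In its class, 476 steps computed alike, the same change comes to +5.8 kcal/mol in the median and to between +4.9 kcal/mol and +7.3 kcal/mol in eight of ten: this step lies under the lower end of that span. A next step of this class computed alike: its barrier at B3LYP-D3(BJ)/def2-SVP plus the class's median, give or take 1.5 kcal/mol, is what to expect at ωB97M-V/def2-TZVP: it held in eight of ten or more of these steps. On this step itself 41.4 kcal/mol with the median added gives 47.2 kcal/mol, 1.0 kcal/mol from the 46.2 kcal/mol at ωB97M-V/def2-TZVP: within that allowance.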